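How far along its path does the saddle point of this step lie, and where does that stand among the steps of its kind?

Begin at the reactant end of the path, before any bond has started to change, with the reaction as drawn: `C[C:8](=[O:4])[N:5](c1ccc([N+](=O)[O-])cc1)[SiH3:3]>>C/[C:8]([O:4][SiH3:3])=[N:5]\c1ccc([N+](=O)[O-])cc1`. The step drawn here, read from left to right, is a 1,3-shift of a silyl group from nitrogen to oxygen.

Take the reactant, `C[C:8](=[O:4])[N:5]([SiH3:3])c1ccc([N+](=O)[O-])cc1`, atom by atom. It is an amide. C8 is the carbonyl carbon, joined to O4 by a double bond and to N5 by a single bond, and a methyl group is its third neighbour. C8, O4 and that methyl group make up an acetyl group on N5. N5 has three neighbours: C8, Si3 and a phenyl ring. That ring bears a nitro group para to N5. Si3 is the silicon of the silyl group, and its other three neighbours are hydrogens. O4 has C8 as its one neighbour. N5 and O4 are both bonded to C8, so Si3 moves between two atoms that share a neighbour.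

Now the product, `C/[C:8](=[N:5]\c1ccc([N+](=O)[O-])cc1)[O:4][SiH3:3]`, a silyl imidate. Si3 is bonded to O4, and O4 is joined to C8 by a single bond. N5 is joined to C8 by a double bond and still bears the phenyl ring with its para nitro group. C8 still carries the methyl group. Read along the chain of reacting atoms, the reactant runs Si3, N5, C8, O4, and the product runs Si3, O4, C8, N5.

Set the two structures side by side and the changes can be read off. One bond forms and one breaks: Si3-O4 forms, and Si3-N5 breaks. Between the same atoms, N5-C8 rises to a double bond and C8-O4 drops to a single bond. The methyl group, the phenyl ring, the nitro group and the hydrogens on silicon are drawn alike at both ends. Reactant and product have the same atoms, so the step is a rearrangement of one molecule.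

Counted from the minimum at the reactant end of the path, the energies are electronic, at B3LYP-D3(BJ)/def2-SVP in the gas phase; how far a bond has come is measured by the share made of its change in Wiberg bond order from end to end of the path. The barrier comes to 11.4 kcal/mol, the reaction energy to +0.8 kcal/mol. At the saddle point Si3-O4 measures 1.94 Å (bond order 0.44) and Si3-N5 measures 2.04 Å (bond order 0.45). On the mean the two forming and breaking bonds have come 51% of their way at the saddle point; the 162 steps of its class computed alike show a median of 52%, eight of ten between 48% and 54%: this step lies inside that span. Cut in two at their median reaction energy, +4.6 kcal/mol, these steps part so: the less uphill half has its saddle points at a median of 50%, the other half at 53%: 3 points apart, the less uphill half the less far along, but step by step the tie is weak (a correlation of +0.47 between reaction energy and progress; under +0.50): in this class the two halves do not part clearly; this step is of the less uphill half. Three classes, computed alike and ordered by their median reaction energies, each with that median and, behind it, the median of how far the bonds have come at its saddle points: 76 steps of the kind a diimide reduction of an alkyne: -89.2 kcal/mol, 16%; 32 steps of the kind a cycloreversion of a primary ozonide to a carbonyl oxide and a carbonyl compound: -10.1 kcal/mol, 54%; this step's own class, 162 steps: +4.6 kcal/mol, 52%. On a next step of this step's class allow for 4 points to either side of the class's median: eight of ten or more of its steps lie within that.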